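The bonds that have to be made and broken stand between the labelled atoms of `N#C[c:9]1[cH:2][cH:4]o[cH:5]1.C[N:1]=[O:3]>>C[N:1]1[C@@H:5]2O[C@@H:4]([CH:2]=[C:9]2C#N)[O:3]1`. As drawn, from left to right, this step is a hetero-Diels-Alder reaction of a diene with a heterodienophile. The diene is the furan `N#C[c:9]1[cH:2][cH:4]o[cH:5]1`, a five-membered ring of C5, C9, C2, C4 and one unlabelled oxygen atom. Its drawn double bonds are C5-C9 and C2-C4, linked through C9-C2. The ring oxygen stands between C4 and C5, so the two termini of the diene are the two carbons bonded to it. Each terminus bears one hydrogen. Of the two inner carbons, C2 bears one hydrogen and C9 bears the cyano group. The heterodienophile is nitrosomethane, `C[N:1]=[O:3]`: N1 bears a methyl group and is doubly bonded to O3, which bears nothing else. Two bonds have to be made, C5-N1 and C4-O3. The terminus next to the cyano-bearing carbon therefore takes the nitrogen, and the terminus next to C2 takes the oxygen. No bond breaks outright. Four bonds change order in the same step: C5-C9 drops to a single bond, C2-C4 drops to a single bond, N1-O3 drops to a single bond, and C9-C2 rises to a double bond. The product `C[N:1]1[O:3][C@@H:4]2[CH:2]=[C:9](C#N)[C@H:5]1O2` is bicyclic. A new six-membered ring runs through C5, N1, O3, C4, C2 and C9, and the former ring oxygen bridges C5 and C4. C5 now bears hydrogen, the bridging oxygen, C9 and N1, while C4 bears hydrogen, the bridging oxygen, C2 and O3. N1 bears its methyl group, C5 and O3. On geometries from B3LYP-D3(BJ)/def2-SVP throughout: electronic energies in the gas phase, with barriers from the separated molecules. 18.7 kcal/mol at M06-2X/def2-TZVP, 18.6 kcal/mol at ωB97M-V/def2-TZVP: this step's barrier moves by -0.1 kcal/mol between the two. Over 638 steps of the class, computed alike, that change has a median of -0.2 kcal/mol; its middle eight tenths run from -1.2 kcal/mol to +0.8 kcal/mol: this step lies inside that span. The class's median move, -0.2 kcal/mol, is small: what counts on a next step of this class computed alike is the allowance: the barrier at M06-2X/def2-TZVP with the median added came within 1.0 kcal/mol of the barrier at ωB97M-V/def2-TZVP in eight of ten or more of these steps. On this step itself 18.7 kcal/mol with the median added gives 18.5 kcal/mol, 0.1 kcal/mol from the 18.6 kcal/mol at ωB97M-V/def2-TZVP: within that allowance.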